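`CC(=O)[C:3]#[N+:9][O-:4].C[C:1]#[CH:7]`

Which atoms of these two molecules become bonded, and what does the product look like?

Start with the groups at the reacting atoms. An acetyl group sits on C3 of the nitrile oxide `CC(=O)C#[N+][O-]`, and a methyl group sits on C1 of the alkyne `[CH:7]#[C:1]C`, whose other alkyne carbon, C7, bears one hydrogen. Drawn in full with its labels, the step is `CC(=O)[C:3]#[N+:9][O-:4].C[C:1]#[CH:7]>>CC(=O)[c:3]1[n:9][o:4][c:1](C)[cH:7]1`. The step drawn here, read from left to right, is a 1,3-dipolar cycloaddition of a nitrile oxide to an alkyne.

In the nitrile oxide, C3 is triply bonded to N9, which carries a positive formal charge, and N9 is bonded to O4, which carries a negative one. C1 and C7 share the triple bond of the alkyne. The two molecules become one, `CC(=O)[c:3]1[cH:7][c:1](C)[o:4][n:9]1`, with a five-membered ring running through C3, N9, O4, C1 and C7. Two bonds are new: C3-C7 joins the acetyl-bearing carbon to the hydrogen-bearing carbon, and O4-C1 joins the oxygen to the methyl-bearing carbon. Both triple bonds are gone, and C3-N9 and C7-C1 are bonds of the ring. N9 and O4 are neutral in the product as drawn.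

A reaction energy is the difference between the separate, relaxed molecules of the two sides; both levels are run on one set of geometries, from B3LYP-D3(BJ)/def2-SVP; all energies are electronic energies in the gas phase. The reaction energy of this step is -85.2 kcal/mol at B3LYP-D3(BJ)/def2-SVP, -79.8 kcal/mol at B3LYP-D3(BJ)/def2-TZVP; that is a shift of +5.4 kcal/mol. In this class, with 231 steps counted, the same change of level shifts the reaction energy by +6.5 kcal/mol in the median, by +5.4 kcal/mol to +7.7 kcal/mol in eight of ten; among those counted, this step lies at the lower end of that span. For a further step in this class, add 6.5 kcal/mol to the value at B3LYP-D3(BJ)/def2-SVP, and the result estimates that step's reaction energy at B3LYP-D3(BJ)/def2-TZVP, with a margin of 1.2 kcal/mol (how far that span reaches from its median); what the margin covers is the shift's spread among the counted steps, not the error of either level. Applied to this step, the rule turns -85.2 kcal/mol into -78.7 kcal/mol (plus 6.5 kcal/mol); at B3LYP-D3(BJ)/def2-TZVP the calculation gives -79.8 kcal/mol, 1.1 kcal/mol away, inside the margin.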